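`C#[C:5][C:7](=O)[O:4][C:1](=O)O`

What happens to the barrier of this step between two kinds of calculation on one set of geometries, and what do I allow for on a next step of its kind?

Start from the drawing, where C7 and C1 each bear a carbonyl oxygen and share O4, with an ethynyl group on C7 and a hydroxyl group on C1: `C#[C:5][C:7](=O)[O:4][C:1](=O)O>>C#[C:5][C:1](=O)O.O=[C:7]=[O:4]`. A class here gathers steps in which the same bonds change; in this step a carbon-carbon bond forms, a carbon-carbon bond breaks, a carbon-oxygen bond breaks and a carbon-oxygen single bond becomes a double bond; its fellow members are steps that start from one molecule, from two public data sets, recomputed here. Membership goes by the changing bonds and by which of them share an atom, not by what else the molecule bears; the largest member has 10 non-hydrogen atoms.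

The reactant is a single molecule, a mixed anhydride of propiolic acid and carbonic acid, with O4 as the bridging oxygen between the two carbonyl carbons. C5 is the inner carbon of the ethynyl group, and the terminal alkyne carbon carries the one hydrogen of that group. Two bonds break and one forms: C7-C5 breaks, C1-O4 breaks, and C1-C5 forms. C7-O4 rises to a double bond. At the saddle point the reacting atoms C1, O4, C7 and C5 form a ring of four atoms. What is new in the products is C1 bearing the ethynyl group through C5, in propiolic acid, and C7 standing free as carbon dioxide with O4 and its own carbonyl oxygen.

Counted from the minimum at the reactant end of the path: electronic energies, gas phase, geometries from B3LYP-D3(BJ)/def2-SVP throughout. -0.6 kcal/mol: by so much this step's barrier moves from B3LYP/def2-SVP, 58.7 kcal/mol, to B3LYP-D3(BJ)/def2-SVP, 58.1 kcal/mol. The 107 steps of its class computed alike show -1.2 kcal/mol in the median for that change, eight of ten between -2.2 kcal/mol and -0.3 kcal/mol: this step lies inside that span. In eight of ten or more of these steps the class's median, added to the barrier at B3LYP/def2-SVP, gave the barrier at B3LYP-D3(BJ)/def2-SVP to within 1.0 kcal/mol: on a next step of the class computed alike allow for that much. Left as it stands, this step's 58.7 kcal/mol at B3LYP/def2-SVP lies 0.6 kcal/mol from its barrier at B3LYP-D3(BJ)/def2-SVP; adding the median gives 57.5 kcal/mol and leaves 0.6 kcal/mol: within the allowance. This step is itself among the 107 steps counted.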